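To the forecaster, the structures suggested a single rearrangement in which all the bond changes would happen at once. The reactant `[H]/[N:8]=[CH:4]/[O:5][CH2:1][CH:2]=[O:3]` carries an imine nitrogen N8 at one end and an aldehyde group, C2 and O3, at the other, linked through C4, O5 and the methylene carbon C1. The product `[O:3]1[C@@H:2]([NH:8][CH:4]=[O:5])[CH2:1]1` holds a three-membered ring of O3, C2 and C1, with a formamide group attached through N8 to C2. Reading one structure against the other, N8-C2 forms, C1-O3 forms and O5-C1 breaks.

The forecaster pictured N8 attacking C2 while O3 would swing round to displace O5 from C1. It reasoned that closing a three-membered ring by displacement at a saturated carbon should be costly when the attacking atom is a carbonyl oxygen. It expected the simultaneous change at C2 under attack by nitrogen to add to that cost. The forecaster argued that the gas phase would offer nothing to stabilise developing charge separation, and it therefore expected a high barrier. The forecaster thought that an amide paired with a small ring would leave the reaction with no great driving force, so the transition state should lie near the middle of the path. From that placement the forecaster inferred that the displacement at C1 would be synchronous, and it expected C1-O3 and O5-C1 to stand at about the same stretched length.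

The geometry comes next. In the located saddle point the reacting atoms form a ring of six atoms, and the path runs in one stage. The calculation gives lengths of 1.55 Å for N8-C2 and 2.07 Å for C1-O3 and 1.97 Å for O5-C1 at the transition state. For reference, the calculation places O5-C1 measuring 1.42 Å at the reactant end of the path, and it gives C1-O3 measuring 1.43 Å at the product end of the path. At the methylene carbon, O5-C1 at the transition state, 1.97 Å, is shorter than C1-O3, 2.07 Å.

How far has each bond travelled at that point? A convention is needed here: charges are IAO charges and bond orders are Wiberg bond orders in the IAO basis, at B3LYP-D3(BJ)/def2-SVP. On that scale N8-C2 has made 77% of its change in bond order at the transition state, while C1-O3 has made 39% of its change in bond order. For the bond to the departing oxygen, O5-C1 has made 59% of its change in bond order. Averaged over the set, the three forming and breaking bonds have made 58% of their change in bond order on average. As for the sequence of the two new bonds, along the path N8-C2 changes before C1-O3. The charges describe the oxygen that closes the ring: the calculation assigns -0.37 e on O3 at the reactant end of the path and -0.59 e on O3 at the transition state. On the nitrogen it assigns -0.49 e on N8 at the reactant end of the path and -0.32 e on N8 at the transition state.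

The energies require a convention as well: barriers are counted from the minimum at the reactant end of the path; unless something else is named they are given in electronic energy, in the gas phase, at M06-2X/def2-TZVP//B3LYP-D3(BJ)/def2-SVP. The calculation yields a barrier of 48.8 kcal/mol in electronic energy above the minimum at the reactant end of the path at M06-2X/def2-TZVP//B3LYP-D3(BJ)/def2-SVP in the gas phase. The dependence on the functional can be read from one geometry: the same saddle point gives a barrier in electronic energy above the minimum at the reactant end of the path in the gas phase of 43.3 kcal/mol at B3LYP-D3(BJ)/def2-SVP, 45.4 kcal/mol at ωB97M-V/def2-TZVP and 48.8 kcal/mol at M06-2X/def2-TZVP. Between the two minima the calculation finds a reaction energy of 2.9 kcal/mol in electronic energy between the minima at the two ends of the path at M06-2X/def2-TZVP//B3LYP-D3(BJ)/def2-SVP in the gas phase.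

The guesses can now be taken one at a time. On the height of the saddle point, the blind forecast of 52.0 kcal/mol for the barrier in electronic energy above the minimum at the reactant end of the path at M06-2X/def2-TZVP//B3LYP-D3(BJ)/def2-SVP in the gas phase came out 3.2 kcal/mol too high. On the new bond of the small ring, the blind forecast of 1.98 Å for C1-O3 at the transition state came out 0.09 Å too short, which counts as a hit. On the bond to the departing oxygen, the forecast of 2.05 Å for O5-C1 came out 0.08 Å too long, which counts as a hit. On the place of the saddle point along the path, the blind forecast that the transition state would be central holds: this is a central transition state.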